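What could the forecaster see, and what not? It saw the drawn structures, the list of bonds that change, and the method to be used. It saw no energy, no length and no bond order from the calculation.

What do the structures show? The reactant is `C=[C:6](C)[CH:7](N)[C:4](C)=[C:3]=O` and the product is `C=[C:6](C)[C:3](=O)/[C:4](C)=[CH:7]\N`. In the reactant C6 carries a methyl group and a methylene end, and it is bonded to C7, the carbon that bears the amino group. C7 is bonded to C4, and C4 is joined by a double bond to C3, which is also double-bonded to oxygen. Between reactant and product, C6-C7 breaks and C3-C6 forms. In the drawing C3-C4 drops to a single bond, and C4-C7 rises to a double bond. The four reacting atoms C3, C4, C7 and C6 make up a ring at the transition state.

What height did the forecaster reason toward? The forecaster thought that carbon shifts of this kind are normally costly. It reasoned that the amino group on C7 would feed electron density into C7 as the breaking bond loosens. It reasoned that C3 would take up electron density readily as C6 approaches. The migrating group was thought to tolerate some negative charge in transit. The forecaster concluded that this polarisation should make the barrier cheaper than that of an unassisted shift.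

What look did it give the transition state? The forecaster judged the conjugated product to be clearly downhill from the reactant, so it expected an early transition state. The breaking bond should then be only partly stretched, and the forming contact should still be long.

How are the energies to be read? In what comes next, energies are given in electronic energy at B3LYP-D3/TZVP in the gas phase, unless something else is named, and a barrier is counted from the reactant as the data set optimised it on its own. The RGD1 data set gives the energies, at B3LYP-D3/TZVP; ours, on the set's geometries, are the bond orders and charges, at B3LYP-D3(BJ)/def2-SVP; the set assigned the saddle point to this reaction with a trained classifier, and it reports no path followed from it at a DFT level. The data set lists this step in the opposite direction: the side told here as the reactant is the one that it lists as the product, and the barrier told here is counted from the data set's own energies of the saddle point and of that side.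

What does the saddle point look like? The calculation gives lengths of 1.96 Å for C6-C7 and 1.84 Å for C3-C6 at the transition state. For the quantities beyond lengths, charges are IAO charges and bond orders are Wiberg bond orders in the IAO basis, at B3LYP-D3(BJ)/def2-SVP on the data set's geometries. The two bonds of the shift appear as C6-C7 with a bond order of 0.48 at the transition state and C3-C6 with a bond order of 0.51. The two bonds of the frame appear as C3-C4 with a bond order of 1.47 and C4-C7 with a bond order of 1.09. On how far each has come: C6-C7 has made 51% of its change in bond order, and C3-C6 has made 52% of its change in bond order. The atoms at issue in the polarisation argument carry a charge of -0.06 e on C6, a charge of 0.34 e on C3 and a charge of 0.09 e on C7.

How high is the climb? The calculation gives a barrier of 45.7 kcal/mol in electronic energy at B3LYP-D3/TZVP in the gas phase (above the reactant as the data set optimised it on its own). For the two sides it gives a reaction energy of -19.8 kcal/mol in electronic energy at B3LYP-D3/TZVP in the gas phase (between the molecules of the two sides, each as the data set optimised it on its own). The way back has a reverse barrier in electronic energy at B3LYP-D3/TZVP in the gas phase (above the product as the data set optimised it on its own) that comes to 65.5 kcal/mol.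

What became of each item? On the barrier: the blind forecast of 24.0 kcal/mol for the barrier in electronic energy at B3LYP-D3/TZVP in the gas phase (above the reactant as the data set optimised it on its own) came out 21.7 kcal/mol too low. On the position of the transition state: the blind forecast that the transition state would be early does not hold: this is a central transition state. On the breaking bond: the blind forecast of 2.05 Å for C6-C7 at the transition state came out 0.09 Å too long, which counts as a hit. On the forming bond: the forecast of 2.25 Å for C3-C6 came out 0.41 Å too long.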